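`c1coc(S[C:5]([O:3][CH2:2][CH:1]=[CH2:8])=[S:9])n1`

C5 carries three heteroatoms: O3, the doubly bonded S9, and a further sulfur that ties it to the carbon between the oxygen and the nitrogen of an oxazole ring. O3 bears an allyl chain, with C2 as the methylene group on O3, C1 in the middle and C8 as the terminal alkene carbon. C1 and C8 share the double bond, and S9 and C8 are unbonded as drawn. The reaction as drawn is `c1coc(S[C:5]([O:3][CH2:2][CH:1]=[CH2:8])=[S:9])n1>>c1coc(S[C:5](=[O:3])[S:9][CH2:8][CH:1]=[CH2:2])n1`.

As drawn, from left to right, this step is a concerted [3,3] rearrangement of an O-allylic thiono compound to the S-allylic thiolo compound.

Reading the two sides against each other, S9-C8 forms and O3-C2 breaks. C5-O3 rises to a double bond and S9-C5 drops to a single bond. C2-C1 rises to a double bond and C1-C8 drops to a single bond. The allyl chain thus ends up on S9 through C8, with C2 as the new terminal alkene carbon.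

The forecaster reasoned that the path would run as one concerted event with no intermediate. The forecaster argued that nothing would hold a separated allyl cation and its anionic partner as a minimum. Bond breaking was expected to run ahead of bond making, because the soft contact between S9 and C8 could be made late at long distance. The forecaster expected a clear energy gain from exchanging a carbon-sulfur double bond for a stronger carbon-oxygen double bond. The transition state should therefore sit roughly midway, and it should not be shifted toward the product. The forecaster expected the good nucleophile S9 and the electron-poor ring to moderate the barrier.

Does the path stop at an intermediate, or does it run straight through? The blind forecast that the path would run in one stage holds: the path runs in one stage.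

What follows is electronic energy at B3LYP-D3(BJ)/def2-SVP in the gas phase wherever nothing else is named, with each barrier counted from the minimum at the reactant end of the path. How high is the climb to the transition state? The calculation gives a barrier of 26.2 kcal/mol in electronic energy above the minimum at the reactant end of the path at ωB97M-V/def2-TZVP//B3LYP-D3(BJ)/def2-SVP in the gas phase. Beside it stands a barrier of 20.5 kcal/mol in electronic energy above the minimum at the reactant end of the path at B3LYP-D3(BJ)/def2-SVP in the gas phase. The blind forecast of 26.0 kcal/mol for the barrier in electronic energy above the minimum at the reactant end of the path at B3LYP-D3(BJ)/def2-SVP in the gas phase was 5.5 kcal/mol too high.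

By bond order is meant the Wiberg bond order in the IAO basis. Where on the path does the transition state lie? The transition state comes at 32% of the stretch of the path in which the bonds change. The blind forecast that the transition state would be central does not hold: judged by how far the bond changes have come at the transition state, 38% on average (under 40% early, over 60% late), the transition state is early; the per cent of the stretch says where it lies on the way, which is another measure.

Do O3-C2 and S9-C8 change together or one after the other? The blind forecast that O3-C2 would change before S9-C8 along the path holds: along the path S9-C8 lags behind O3-C2. O3-C2 reaches half of its change at 30% of the stretch of the path in which the bonds change, while S9-C8 reaches half of its change at 55% of that stretch.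

Take the pair S9-C8 and O3-C2 once more: at 51% of the stretch of the path in which the bonds change the electronic energy at B3LYP-D3(BJ)/def2-SVP in the gas phase is 17.2 kcal/mol above the minimum at the reactant end of the path, with S9-C8 at 2.54 Å (bond order 0.45), O3-C2 at 2.18 Å (0.17).

S9 and C8 are the atoms to watch next: at 97% of that stretch the energy is -1.7 kcal/mol, with S9-C8 at 1.97 Å (bond order 0.88), O3-C2 at 2.63 Å (0.02).

The point at 97% of that stretch is not the path's end: its energy stands 9.0 kcal/mol above the minimum at the product end of the path. The step has a reaction energy in electronic energy between the minima at the two ends of the path at B3LYP-D3(BJ)/def2-SVP in the gas phase that comes to -10.7 kcal/mol.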